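`C[C:5]1=[CH:8][CH:1]=[CH:3]C1.CC(=O)OC[CH:2]=[O:9]`

Swap the group on C5 of a five-membered ring diene, and how far does the barrier to its addition across an aldehyde move? Let's begin with the methyl member, as drawn: `C[C:5]1=[CH:8][CH:1]=[CH:3]C1.CC(=O)OC[CH:2]=[O:9]>>CC(=O)OC[C@@H:2]1[C@:5]2(C)C[C@@H:3]([CH:1]=[CH:8]2)[O:9]1`.

Read the two partners one at a time. The diene is `C[C:5]1=[CH:8][CH:1]=[CH:3]C1`: a ring of five carbons with a double bond between C5 and C8, another between C1 and C3, and a methylene carbon joining C3 back to C5. The methyl group stands on C5. The aldehyde is `CC(=O)OC[CH:2]=[O:9]`, with C2 double-bonded to O9 and an acetoxymethyl group on C2.

What has to happen to reach the product, `CC(=O)OC[C@H:2]1[O:9][C@@H:3]2[CH:1]=[CH:8][C@@:5]1(C)C2`? You can read that off the drawing. C5-C2 forms, and C3-O9 forms. Those are the two new bonds, and they close a bridged system in which the methylene carbon spans C5 and C3. Inside the old diene, C8-C1 rises to a double bond, C5-C8 drops to a single bond, and C1-C3 drops to a single bond. In the aldehyde, C2-O9 drops to a single bond. At the transition state, the reacting atoms C5, C8, C1, C3, O9 and C2 form a ring of six atoms.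

What differs from member to member? Just the group on C5, and it sits directly on an atom that takes up a new bond. The aldehyde stays the same throughout. Now sort the four members by the atom attached to C5. Two of them attach through carbon: the methyl member and the ethyl member, `CC[C:5]1=[CH:8][CH:1]=[CH:3]C1`. The methoxy member, `CO[C:5]1=[CH:8][CH:1]=[CH:3]C1`, attaches through oxygen. The chloro member, `Cl[C:5]1=[CH:8][CH:1]=[CH:3]C1`, has chlorine directly on C5.

That leaves two questions open. How high is each barrier, and which other quantity changes from member to member along with it?

We need a convention for the energies: unless something else is named, barriers are counted from the separated molecules and given in electronic energy, in the gas phase, at ωB97M-V/def2-TZVP//B3LYP-D3(BJ)/def2-SVP. The members are compared by their exo transition states, and the endo ones are left out. Take the two members attached through carbon. The barrier in electronic energy above the separated molecules at ωB97M-V/def2-TZVP//B3LYP-D3(BJ)/def2-SVP in the gas phase for the methyl member, 22.0 kcal/mol, and that for the ethyl member, 21.3 kcal/mol, are about the same. And the remaining pair? The barrier in electronic energy above the separated molecules at ωB97M-V/def2-TZVP//B3LYP-D3(BJ)/def2-SVP in the gas phase for the methoxy member, 22.3 kcal/mol, is higher than that for the chloro member, 21.1 kcal/mol. Across the series, the calculation spans a range of 1.2 kcal/mol between the lowest and the highest value of the barrier in electronic energy above the separated molecules at ωB97M-V/def2-TZVP//B3LYP-D3(BJ)/def2-SVP in the gas phase in the series.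

Now look at the energy of the whole reaction. In rising order of the reaction energy in electronic energy between the separate, relaxed molecules of the two sides at ωB97M-V/def2-TZVP//B3LYP-D3(BJ)/def2-SVP in the gas phase: the chloro member, -13.3 kcal/mol, and the methyl member, -12.6 kcal/mol, and the ethyl member, -12.5 kcal/mol, about the same; the methoxy member, -9.7 kcal/mol.

Next, move to the transition state itself, and fix the terms for it: by bond order is meant the Wiberg bond order in the IAO basis, by charge the IAO charge, at B3LYP-D3(BJ)/def2-SVP. Where on the path does it stand? The transition state is central in all four members. How far have the two new bonds come? Look at the methyl member: C5-C2 stands at 51% of its change in bond order at the transition state of the methyl member, and C3-O9 stands at 40% of its change in bond order. Then compare the methoxy member, with oxygen on C5: C5-C2 stands at 52% of its change in bond order at the transition state of the methoxy member, and C3-O9 stands at 44% of its change in bond order.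

What about charge? C5 carries the group that varies, so you can start at that atom. In rising order of the charge on C5 at the transition state: the chloro member, -0.03 e; the ethyl member, 0.01 e, and the methyl member, 0.01 e, about the same; the methoxy member, 0.19 e. At the other end of the new bond stands C2. In rising order of the charge on C2 at the transition state: the methoxy member, 0.10 e; the methyl member, 0.13 e, and the chloro member, 0.14 e, and the ethyl member, 0.14 e, about the same.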